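`c1ccc([C:5]2([N+:8](=[O:1])[O-:7])CCC[CH2:9]2)cc1>>[O:1]=[N:8][OH:7].c1ccc([C:5]2=[CH:9]CCC2)cc1`

`O=C(C(F)(F)F)[C:5]1([N+:8](=[O:1])[O-:7])CCC[CH2:9]1>>O=C(C(F)(F)F)[C:5]1=[CH:9]CCC1.[N:8](=[O:1])[OH:7]`

The two reactions drawn here belong to one class: read from left to right, each is a five-centre loss of nitrous acid from a nitroalkane.

The single change between the two structures is the group on C5: the phenyl member carries a phenyl ring there, and the trifluoroacetyl member carries a trifluoroacetyl group, joined to C5 through its carbonyl carbon. Each reactant is a cyclopentane with two groups on one ring carbon. The second group on C5, present in both members, is a nitro group: N8 bears a formal positive charge and is bonded to C5, to O1 by a double bond and to O7 by a single bond, and O7 bears a formal negative charge. C9 is a ring carbon next to C5, and H9 is one of its two hydrogens. In both reactions H9-O7 forms, H9-C9 and C5-N8 break, and C9-C5 rises to a double bond. The changed group sits directly on C5, an atom that loses a bond, and none of the group's own bonds is drawn to change. The products of each reaction are nitrous acid, with the former H9 on O7, and a cyclopentene that keeps the changed group on C5.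

At 1.0 kcal/mol or less a gap counts as too close to call; the two barriers have the same kind of zero: the reactant at its lowest located minimum; the numbers compared are barriers at B3LYP-D3(BJ)/def2-SVP in the gas phase; both kinds of energy rest on the geometries computed at B3LYP-D3(BJ)/def2-SVP, and the harmonic frequencies are computed there too; a zero-point-corrected energy holds the electronic energy and the zero-point energy of the harmonic vibrations. The phenyl member comes to a barrier of 36.4 kcal/mol in electronic energy, the trifluoroacetyl member to one of 38.7 kcal/mol: the two lie 2.3 kcal/mol apart, and the phenyl member has the lower barrier. In the zero-point-corrected energy, the phenyl member has a barrier of 31.4 kcal/mol and the trifluoroacetyl member one of 33.8 kcal/mol, a gap of 2.4 kcal/mol with the phenyl member as the lower. The change from electronic energy to the zero-point-corrected energy moves the phenyl member's barrier by -5.0 kcal/mol and the trifluoroacetyl member's by -4.9 kcal/mol; the trifluoroacetyl member's barrier less the phenyl member's makes a gap of +2.3 kcal/mol before the change and of +2.4 kcal/mol after, a move of 0.1 kcal/mol. Among 88 counted pairs that 93 reactions of the class form, 5.2 kcal/mol is the median size of a barrier's move and 0.2 kcal/mol that of a gap's; eight of ten gaps move by 0.3 kcal/mol or less; the order that is called in electronic energy, in 46 pairs, stands in the zero-point-corrected energy in 45, is turned round in none and is too close to call in 1; this pair is one of those counted. Turning to a further pair of the class, what the gap is in electronic energy serves as the estimate in the zero-point-corrected energy, and eight of ten stay within 0.3 kcal/mol of that; the barriers themselves move at least twice as far: 5.2 kcal/mol in the median against 0.2 kcal/mol; the 0.3 kcal/mol comes from the spread of the gaps' moves and says nothing of the error of the harmonic treatment. This pair's gap moves by 0.1 kcal/mol, within the allowance of 0.3 kcal/mol; the pair's order holds: the phenyl member has the lower barrier in electronic energy and in the zero-point-corrected energy.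

How often such an estimate holds was counted on some computed cases of the class; for further cases it may hold less often.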